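Let us put the whole step on the board: `CC(=O)OC[N+:4](=[CH2:7])[B-:9](F)(F)[CH2:1]/[CH:5]=[CH:3]/C>>CC(=O)OC[N:4]([CH2:7][C@H:3](C)[CH:5]=[CH2:1])[B:9](F)F`. We begin with what sits on the reacting atoms. N4 bears a positive formal charge and B9 a negative one, and the two are bonded to each other. N4 also carries a methylene that holds the acetate ester, and its double bond goes to C7, a methylene end. B9 carries two fluorines and C1, another methylene. From C1 the chain runs on to C5, which is double-bonded to C3, and C3 bears a methyl group. Comparing the two sides, we see C3-C7 form and C1-B9 break. C3-C5 drops to a single bond, C5-C1 rises to a double bond and N4-C7 drops to a single bond. Going around C1, C5, C3, C7, N4 and B9, we trace a ring of six, a chair at the saddle point.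

The step drawn here, read from left to right, is a transfer of the allyl group from boron to the imine carbon within the adduct of an allylborane with an imine, over a ring of six, giving an aminoborane.

How high is this saddle point? And when we quote its barrier, which number do we mean, and how do the numbers spread across kinds of energy, levels and media?

We agree on a convention: the setting, unless another is named: electronic energy, ωB97M-V/def2-TZVP//B3LYP-D3(BJ)/def2-SVP, the gas phase, with a barrier measured from the reactant at its lowest located minimum. On that footing the calculation finds a barrier of 5.9 kcal/mol in electronic energy above the reactant at its lowest located minimum at ωB97M-V/def2-TZVP//B3LYP-D3(BJ)/def2-SVP in the gas phase. With vibrations at their zero point, we have a barrier of 6.3 kcal/mol in electronic energy with zero-point energy above the reactant at its lowest located minimum at ωB97M-V/def2-TZVP//B3LYP-D3(BJ)/def2-SVP in the gas phase. The enthalpy of activation is the enthalpy of the saddle point minus the enthalpy of the reactant. For this step we write down a barrier of 5.5 kcal/mol in enthalpy above the reactant at its lowest located minimum at ωB97M-V/def2-TZVP//B3LYP-D3(BJ)/def2-SVP in the gas phase. Free energy brings us to a barrier of 7.6 kcal/mol in free energy (harmonic, 1 atm) above the reactant at its lowest located minimum at ωB97M-V/def2-TZVP//B3LYP-D3(BJ)/def2-SVP in the gas phase. The treatment of the low modes comes next, and there we have a barrier of 7.2 kcal/mol in free energy (low modes after Grimme, 1 atm) above the reactant at its lowest located minimum at ωB97M-V/def2-TZVP//B3LYP-D3(BJ)/def2-SVP in the gas phase. For the other standard state, the board takes a barrier of 7.2 kcal/mol in free energy (low modes after Grimme, 1 M) above the reactant at its lowest located minimum at ωB97M-V/def2-TZVP//B3LYP-D3(BJ)/def2-SVP in the gas phase.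

Now we hold the structures still and change the level of theory. On the geometries optimised at B3LYP-D3(BJ)/def2-SVP, the saddle point's and those of the minima on both sides, the barrier in electronic energy above the reactant at its lowest located minimum in the gas phase comes to 2.8 kcal/mol at B3LYP-D3(BJ)/def2-SVP, 5.1 kcal/mol at M06-2X/6-311+G(d,p), 5.4 kcal/mol at M06-2X/def2-TZVP, 4.5 kcal/mol at ωB97X-D/def2-SVP and 5.9 kcal/mol at ωB97M-V/def2-TZVP. Each level can be set against the one that made the geometries. In electronic energy in the gas phase, the change from B3LYP-D3(BJ)/def2-SVP to M06-2X/def2-TZVP//B3LYP-D3(BJ)/def2-SVP raises the barrier, counted from the reactant at its lowest located minimum, by 2.6 kcal/mol.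

Last comes a continuum medium. The barrier, counted from the reactant at its lowest located minimum, rises by 1.8 kcal/mol on the way from the gas phase into the SMD (solvation model based on density) continuum model of acetonitrile, at B3LYP-D3(BJ)/def2-SVP, in electronic energy.

Where does the step lead? The path shows a reaction energy of -25.8 kcal/mol in electronic energy between the minima at the two ends of the path at B3LYP-D3(BJ)/def2-SVP in the gas phase. It also shows a reaction energy of -27.7 kcal/mol in electronic energy between the minima at the two ends of the path at ωB97M-V/def2-TZVP//B3LYP-D3(BJ)/def2-SVP in the gas phase.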